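`[O:7]=[C:4]([N:2]([CH3:3])[CH2:5][C:1](=O)O)[C@H:6]1[C@@H](C(N1S(=O)(c1ccc(C)cc1)=O)=O)CC`

C6, a ring carbon of a β-lactam whose nitrogen carries a toluenesulfonyl group, sits on C4, whose oxygen is O7, and N2 carries the methyl carbon C3 and the methylene C5, which bears a carboxylic acid through C1; this is the neighbourhood of the axis in `[O:7]=[C:4]([N:2]([CH3:3])[CH2:5][C:1](=O)O)[C@H:6]1[C@@H](C(N1S(=O)(c1ccc(C)cc1)=O)=O)CC`, compound P. In `C[C:11](C)(C)[C:13]([N:14]([CH2:15][C:12]([O:8]C)=O)[CH2:9][C@H]1N([C@@H](c2ccccc2)SC1)C(=O)c1ccccc1)=[O:10]`, compound Q, the neighbours are a tert-butyl group, attached to C13 through its central carbon C11, and on N14 the methylene C15, which bears a methyl ester through C12, along with the methylene C9, which leads to a thiazolidine ring carrying a phenyl group and a benzoyl group. Both drawings share one core at the moving part: a carbonyl carbon bonded to an oxygen, to a carbon group and to a nitrogen that holds a pair of carbon groups. The step, each time, is a rotation around the bond from carbon to nitrogen in a tertiary amide. The drawings part on the carbon side: C4 bears a ring carbon with a hydrogen on it, while C13 bears a carbon that holds methyl groups alone. The nitrogen side parts too: N2 holds a methyl group where N14 holds a methylene leading on to the thiazolidine ring. A neural network potential named OrbMol v2 gave energies and structures. We take compound P first and keep our eye on O7 while the nitrogen end of the bond turns. The side of O7 of compound P is held by C5 in the first minimum and by C3 in the second minimum. Values are gas-phase electronic energy, measured from the starting form. On the board we write a saddle point 19.0 kcal/mol above the start for compound P. Each barrier comes from one starting conformer only. Counted from the start, the final form of compound P is 2.8 kcal/mol higher. What happens to the axis bond on the way up? In the first minimum C4-N2 of compound P is 1.36 Å, at the saddle point 1.43 Å, in the second minimum 1.36 Å. Does the turn stay confined to the axis? The group joined through C6-C4 of compound P turns as well, and the group joined through C5-C1 of compound P turns as well. A single transition state was computed per molecule, and more may exist. We move across to compound Q and set down a 13.9 kcal/mol barrier for compound Q next to a barrier of 11.7 kcal/mol for the way back of compound Q. The step of compound Q ends 2.2 kcal/mol above its start. The side of O10 of compound Q is held by C15 in the first minimum and by C9 in the second minimum. We follow the turn angle by angle. The torsion angle O10-C13-N14-C15 of compound Q goes from about 5° in the first minimum to 74° at the saddle and to about 165° in the second minimum. The torsion O10-C13-N14-C9 of compound Q reads -65° in the transition state, against about -165° in the first minimum and about -5° in the second minimum. At the transition state both groups on N14 of compound Q lean toward O10, one on each face of the carbonyl plane. Does N14 stay level at the top, and what do the bonds around C13 do? The sum of the three bond angles at N14 of compound Q moves from 359° through about 345° at the saddle point to 359°. C13-N14 of compound Q goes from 1.37 Å in the first minimum to 1.44 Å in the transition structure and to 1.38 Å in the second minimum. At the transition state C13-C11 of compound Q comes to 1.52 Å; it is 1.55 Å in the first minimum and 1.55 Å in the second minimum, and at the transition state C13-O10 of compound Q comes to 1.21 Å; it is 1.22 Å in the first minimum and 1.22 Å in the second minimum. OrbMol v2 approximates ωB97M-V with def2-TZVPD. The torsion O8-C12-C15-N14 of compound Q goes from about 155° in the first minimum to 93° in the transition state and to about -20° in the second minimum. The group joined through C12-C15 of compound Q turns as well, and the group joined through C13-C11 of compound Q turns as well. Which of the pair has the lower way over the top? Compound Q passes over a barrier 5.1 kcal/mol lower than that of compound P. We keep the carbon side and the nitrogen side of each drawing in view as we read that gap. These are different molecules, so a gap in barrier need not come from the axis alone.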